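What changes in this ring when it gives up sulfur dioxide, and how high is the barrier for that step?

Start with the groups on and next to the reacting atoms, in the reaction as drawn: `N#Cc1cccc([C@@H:8]2[CH:5]=[CH:1][CH2:3][S:7]2(=O)=O)c1>>N#Cc1cccc(/[CH:8]=[CH:5]/[CH:1]=[CH2:3])c1.O=[S:7]=O`. The step drawn here, read from left to right, is a cheletropic loss of sulfur dioxide from a 3-sulfolene to a diene.

The reactant `N#Cc1cccc([C@@H:8]2[CH:5]=[CH:1][CH2:3][S:7]2(=O)=O)c1` holds a ring of five atoms: S7, C8, C5, C1 and C3. S7 is the sulfur of a sulfonyl group: it carries two oxygen atoms, drawn with double bonds, and its two remaining bonds run to the ring carbons C8 and C3. C8 bears one hydrogen and a benzene ring, and it is the one stereocentre of the molecule. That benzene ring has a cyano group meta to the bond to C8. C3 is a methylene carbon, with two hydrogens and no other substituent. Between these two carbons lie C5 and C1, each with one hydrogen, joined by the one carbon-carbon double bond of the ring. The cyano group and the benzene ring keep all their bonds.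

Five bonds change in this step. C8-S7 breaks and C3-S7 breaks, and these are the two links of S7 to carbon. S7 leaves with its two oxygen atoms as `O=S=O`. In the diene `[CH2:3]=[CH:1]/[CH:5]=[CH:8]/c1cccc(C#N)c1`, C8-C5 rises to a double bond, drawn E, C1-C3 rises to a double bond, and C5-C1 drops to a single bond. C8 now bears its hydrogen and the benzene ring on a double bond, its stereocentre is gone, and C3 is a terminal methylene.

Both barriers are electronic energies in the gas phase, counted from the reactant at its lowest located minimum, on geometries from B3LYP-D3(BJ)/def2-SVP. This step's barrier is 16.2 kcal/mol at B3LYP-D3(BJ)/def2-SVP and 20.3 kcal/mol at B3LYP-D3(BJ)/def2-TZVP: it moves by +4.1 kcal/mol. Over 477 steps of the class, computed alike, that change has a median of +5.2 kcal/mol; its middle eight tenths run from +3.7 kcal/mol to +6.3 kcal/mol: this step lies inside that span. The barrier at B3LYP-D3(BJ)/def2-SVP with the class's median added came within 1.5 kcal/mol of the barrier at B3LYP-D3(BJ)/def2-TZVP in eight of ten or more of these steps: allow for as much on a next step of the class. Held against this step: the sum, 21.4 kcal/mol, lies 1.1 kcal/mol from the barrier at B3LYP-D3(BJ)/def2-TZVP, 20.3 kcal/mol: inside the allowance. With the geometries unchanged, a better level, ωB97M-V/def2-TZVP, gives this step a barrier of 29.8 kcal/mol.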